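Notes to self on this step, reading the drawn structures first. The reaction is `C[C:3](C)=[CH2:6].O=[C:5]1CC[CH2:4]1>>C[C:3]1(C)[CH2:6][C:5](=O)CC[CH2:4]1`. The alkene `[CH2:6]=[C:3](C)C` has two methyl groups on C3, and C6 is a plain methylene end. In the ketone `O=[C:5]1CC[CH2:4]1` the carbonyl carbon C5 sits in a four-membered ring, and C4 is the ring methylene next to it. The product `C[C:3]1(C)[CH2:4]CC[C:5](=O)[CH2:6]1` is a six-membered ring that keeps the carbonyl group on C5 and the two methyl groups on C3. Setting the two drawings side by side: C3-C4 forms, C6-C5 forms, C4-C5 breaks, and C3-C6 drops to a single bond. The reacting atoms form a ring of four atoms at the transition state.

What would one expect from the structures alone? The forecaster reasoned that putting an alkene into a saturated carbon-carbon bond should be costly, since a sigma bond would have to be given up before the new bonds pay anything back. It thought that the small ring and the carbonyl group would ease the cost somewhat, but that the barrier should stay high. The forecaster pictured the alkene as polarised by its methyl groups, with C6 expected to be the nucleophilic end and C3 expected to carry positive charge well. It reasoned that C6 would attack the electrophilic C5, so that C6-C5 should be fairly short at the saddle point. It expected C3-C4 to be the longer and less developed contact, so C6-C5 should be the further along of the two.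

The saddle point and the energies are the RGD1 data set's: electronic energies at B3LYP-D3/TZVP in the gas phase, each side as the set optimised it, each molecule on its own. The set assigned the saddle point to this reaction with a trained classifier and reports no path followed from it at a DFT level. Bond orders (Wiberg, IAO basis) and IAO charges are ours, at B3LYP-D3(BJ)/def2-SVP on the set's geometries.

Geometry of the four-atom ring: the optimised saddle point shows lengths of 2.54 Å for C3-C4 and 1.66 Å for C6-C5 and 1.89 Å for C4-C5 at the transition state. Concerning the contact at the dimethyl carbon, the forecast of 2.50 Å for C3-C4 was 0.04 Å too short, which counts as a hit. For the bond to the carbonyl carbon, the forecast of 2.10 Å for C6-C5 was 0.44 Å too long.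

How far has each bond come? In shares of bond-order change, C6-C5 stands at 75% of its change in bond order, and C3-C4 stands at 18% of its change in bond order. The blind forecast that C6-C5 would be further along than C3-C4 at the transition state holds: at the transition state, C3-C4 is less advanced than C6-C5. The breaking bond is next: C4-C5 stands at 39% of its change in bond order at the transition state, and C6-C5 is further along than C4-C5 at the transition state. The alkene bond itself has a bond order of 1.16 for C3-C6 at the transition state. As an overall measure, the three forming and breaking bonds have made 44% of their change in bond order on average, and the saddle point is central.

Now the energies. The calculation finds a barrier above the separate reactants that comes to 52.4 kcal/mol. On that height: the blind forecast of 42.0 kcal/mol for the barrier was 10.4 kcal/mol too low. Comparing the two sides yields a reaction energy that comes to -42.3 kcal/mol. The way back faces a 94.8 kcal/mol reverse barrier above the product.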